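`CC(=O)O/[CH:5]=[CH:3]/[CH:2]=[CH2:4].C=C[CH:8]=[O:6]`

What does the count of molecules tell me about the figure for this step, and what does its class add? Let us begin with the ring of six reacting atoms in which the bonds change, C4, C2, C3, C5, O6 and C8, and read it off the drawing: `CC(=O)O/[CH:5]=[CH:3]/[CH:2]=[CH2:4].C=C[CH:8]=[O:6]>>C=C[C@@H:8]1[CH2:4][CH:2]=[CH:3][C@@H:5](OC(C)=O)[O:6]1`. As drawn, from left to right, this step is a hetero-Diels-Alder reaction of a diene with a heterodienophile. On the left stand two molecules. The diene is an open chain of four carbons, with double bonds C4-C2 and C3-C5 joined through the single bond C2-C3. C4 is its methylene end; C5, at the other end, carries the oxygen of an acetate ester group, and the double bond C3-C5 is drawn trans. The heterodienophile is acrolein, a three-carbon aldehyde: C8 is the aldehyde carbon, O6 is its oxygen, and a vinyl group sits on C8. On the right stands one molecule, a six-membered ring that holds one oxygen atom. Two new bonds close it: C4-C8 forms between the methylene end of the diene and the aldehyde carbon, and C5-O6 forms between the ester-bearing end and the aldehyde oxygen. C8-O6, C4-C2 and C3-C5 each drop to a single bond, and C2-C3 rises to a double bond. The acetate ester group on C5 and the vinyl group on C8 now stand on two stereocentres of the ring, each drawn with a defined configuration.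

Both reaction energies are differences between the separate, relaxed molecules of the two sides, product side less reactant side; throughout this class two molecules become one; a single level serves throughout, B3LYP-D3(BJ)/def2-SVP in the gas phase, for geometries and harmonic frequencies too. In electronic energy the reaction energy is -27.0 kcal/mol, with zero-point energy -21.8 kcal/mol: this step's correction comes to +5.2 kcal/mol. The correction is a change in zero-point energy, the energy that every vibration keeps even at absolute zero: two molecules end as one, so free motion has turned into further vibrations, and the product side holds more zero-point energy. Whatever the class, over 22,029 computed steps in which two molecules become one, the largest with 28 non-hydrogen atoms, around a median of +4.5 kcal/mol, four in five of the corrections lie from +3.4 kcal/mol to +5.6 kcal/mol; for a step whose class is not counted, that gives: electronic reaction energy plus 4.5 kcal/mol, margin 1.1 kcal/mol. That count is mostly of cycloadditions, though, and a whole class of any kind can lie outside its margin. The 648 steps counted for this class have their median correction at +5.0 kcal/mol, and four in five of the corrections lie between +3.4 kcal/mol and +5.7 kcal/mol; this step lies inside that range. To estimate the reaction energy with zero-point energy of a further step of this class, add 5.0 kcal/mol to its electronic reaction energy and allow 1.6 kcal/mol, that range's farthest reach from its median; the two margins come from how far the corrections scatter; the error of the level itself is in neither. Worked on this step, the rule by the count of molecules gives -22.5 kcal/mol; computed: -21.8 kcal/mol; 0.7 kcal/mol apart, inside the count's margin of 1.1 kcal/mol. By the class's rule the estimate is -27.0 kcal/mol plus 5.0 kcal/mol, or -22.0 kcal/mol: a gap of 0.2 kcal/mol to the computed -21.8 kcal/mol, inside that rule's margin of 1.6 kcal/mol; the nearer estimate is the class's.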